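What does the step `CC[C:4](/[CH:7]=[N:3]/c1ccc(C(C)=O)cc1)=[N+:1]=[N-:9]>>CC[c:4]1[cH:7][n:3](-c2ccc(C(C)=O)cc2)[n:9][n:1]1` do, which bonds change on the way to its transition state, and how high is the barrier?

C4 carries the ethyl group and the diazo unit, with N1 bound to C4 and N9 as the terminal nitrogen. C7 is the imine carbon next to C4, and it bears one hydrogen. N3 is the imine nitrogen, and it carries a benzene ring with an acetyl group para to N3. As drawn, from left to right, this step is a ring closure of an alpha-diazoimine to a 1,2,3-triazole. The one bond that has to form is N3-N9, and no bond has to break. The triazole of the product has five ring atoms, and it bears the ethyl group and the aryl ring.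

The forecaster reasoned that the only cost would be the reorganisation of the pi system and the approach of the two nitrogen ends. It reasoned that the acetyl group would draw electron density from N3 and raise the barrier slightly. The forecaster thought that the ring taking shape should lower the barrier again. The forecaster pictured the new bond as only partly formed at the transition state. It expected N3 and N9 to stand beyond the length of a typical single bond and well inside van der Waals contact.

Now the transition state, and first the distance between the two nitrogen ends. Bond orders are Wiberg bond orders in the IAO basis and charges are IAO charges, at B3LYP-D3(BJ)/def2-SVP. The optimised saddle point has N3-N9 at 2.29 Å at the transition state, and the finished ring has N3-N9 at 1.35 Å at the product end of the path. The blind forecast of 2.05 Å for N3-N9 at the transition state proved 0.24 Å too short.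

What do the bond orders say about this geometry? The new link carries a bond order of 0.30 for N3-N9. Around the chain the calculation has a bond order of 1.24 for C7-C4, a bond order of 1.61 for N3-C7 and a bond order of 2.24 for N1-N9. N3-N9 has made 20% of its change in bond order, and this is an early transition state. Along the path the bonds change in one stage.

How high is the climb, and where does the path end? Unless something else is named, barriers are counted from the minimum at the reactant end of the path and given in electronic energy, in the gas phase, at B3LYP-D3(BJ)/def2-TZVP//B3LYP-D3(BJ)/def2-SVP. For the climb to the transition state the calculation gives an 8.3 kcal/mol barrier in electronic energy above the minimum at the reactant end of the path at B3LYP-D3(BJ)/def2-TZVP//B3LYP-D3(BJ)/def2-SVP in the gas phase. The blind forecast of 16.0 kcal/mol for the barrier in electronic energy above the minimum at the reactant end of the path at B3LYP-D3(BJ)/def2-TZVP//B3LYP-D3(BJ)/def2-SVP in the gas phase proved 7.7 kcal/mol too high. The step ends with a -17.1 kcal/mol reaction energy in electronic energy between the minima at the two ends of the path at B3LYP-D3(BJ)/def2-TZVP//B3LYP-D3(BJ)/def2-SVP in the gas phase. This step's reaction energy is better taken from ωB97M-V/def2-TZVP, which on the same geometries gives -24.7 kcal/mol.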